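The exam asks for the course of the step `C[Si](C)(C)CC[C:5]#[CH:1].C[S:2][OH:4]>>C[Si](C)(C)CC/[CH:5]=[CH:1]/[S@:2](C)=[O:4]`, from the structures as drawn to the barrier and the reaction energy.

The answer starts with the groups. In the alkyne `[CH:1]#[C:5]CC[Si](C)(C)C`, C1 is the terminal carbon and carries one hydrogen, while C5, its neighbour across the triple bond, carries a chain of two methylene groups that ends in the trimethylsilyl group. In `C[S:2][OH:4]`, S2 has two neighbours, a methyl group and O4, and O4 carries H4, its only hydrogen. In the drawn product `C[S@:2](=[O:4])/[CH:1]=[CH:5]/CC[Si](C)(C)C`, S2 has three neighbours, the methyl group, O4 and C1, and O4 is doubly bonded to S2. C5 there carries the former H4, C1 and the chain, and C1 keeps its own hydrogen. Each alkyne carbon thus receives one new atom: H4 goes to C5 and S2 goes to C1. The drawing therefore asks for three changes: C5-H4 forms, C1-S2 forms and O4-H4 breaks. C5 and C1, joined by a triple bond on the left, are joined by a double bond on the right. The atoms C1, C5, H4, O4 and S2 are the five centres of the step.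

The step drawn here, read from left to right, is a syn addition of a sulfenic acid to an alkyne over five centres, giving the vinyl sulfoxide.

To follow the step along its path, numbers come in. Unless something else is named, an energy here is an electronic energy at B3LYP-D3(BJ)/def2-SVP in the gas phase, and a barrier is counted from the complex of the two partners. The bond orders are of Wiberg's kind, in the IAO basis.

The atoms to look at on the climb are H4 and S2. In the computed path, at 25% of the stretch of the path in which the bonds change the electronic energy at B3LYP-D3(BJ)/def2-SVP in the gas phase is 15.4 kcal/mol above the complex of the two partners, with C5-H4 at 1.75 Å (bond order 0.13), C1-S2 at 2.51 Å (0.19), O4-H4 at 1.01 Å (0.73).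

Where does the transition state lie? The transition state lies at 43% of the stretch of the path in which the bonds change. How high does it stand? The calculation gives a 19.9 kcal/mol barrier above the complex of the two partners, in electronic energy at B3LYP-D3(BJ)/def2-SVP in the gas phase. Beside it stands a 22.7 kcal/mol barrier above the complex of the two partners, in electronic energy at ωB97M-V/def2-TZVP//B3LYP-D3(BJ)/def2-SVP in the gas phase. How far have the three bonds come at that point? Early or late is judged here by the bond orders: on average the three forming and breaking bonds have come 41% of their way at the transition state (early under 40%, late over 60%), which makes it central; the place on the way, in per cent of the stretch, is a second measure.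

Do O4-H4 and C5-H4, the two bonds at H4, change one after the other or together? Along the path O4-H4 and C5-H4 change together. Along the path the bonds change in one stage. And how do O4-H4 and C5-H4 stand at the transition state? At the transition state, O4-H4 and C5-H4 are about equally far along.

On the far side of the transition state the atoms to look at are again H4, O4 and S2. In the calculation, at 97% of the stretch of the path in which the bonds change the electronic energy at B3LYP-D3(BJ)/def2-SVP in the gas phase is 6.7 kcal/mol below the complex of the two partners, with C5-H4 at 1.10 Å (bond order 0.86), C1-S2 at 1.88 Å (0.83), O4-H4 at 1.87 Å (0.06). At 97% of that stretch the path is not yet at its end: the energy there lies 9.3 kcal/mol above the minimum at the product end of the path. The step has a reaction energy between the minima at the two ends of the path, in electronic energy at B3LYP-D3(BJ)/def2-SVP in the gas phase that comes to -16.0 kcal/mol. Oxidised sulfur needs a larger basis than def2-SVP. This step's reaction energy is better taken from ωB97M-V/def2-TZVP, which on the same geometries gives -23.4 kcal/mol.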